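`O=[N+]([O-])c1ccc([C@H:9]([CH:8]=[CH2:2])[O:3][C:1](C(Cl)(Cl)Cl)=[NH:5])cc1`

At the reactant end of the path stands the allylic imidate. C9 carries a hydrogen, a para-nitrophenyl ring, the vinyl group of C8 and C2, and the oxygen O3. The ring bears its nitro group at the position opposite C9. O3 is joined to C1, and C1 carries a trichloromethyl group and a double bond to the nitrogen N5, which bears one hydrogen. The terminal carbon C2 has a double bond to C8 and two hydrogens. The step as drawn is `O=[N+]([O-])c1ccc([C@H:9]([CH:8]=[CH2:2])[O:3][C:1](C(Cl)(Cl)Cl)=[NH:5])cc1>>O=[N+]([O-])c1ccc(/[CH:9]=[CH:8]\[CH2:2][NH:5][C:1](C(Cl)(Cl)Cl)=[O:3])cc1`. As drawn, from left to right, this step is a [3,3]-sigmatropic rearrangement of an allylic imidate to an amide (the Overman type).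

Reading the right-hand side against the left, N5-C2 forms and O3-C9 breaks. C1-O3 rises to a double bond, so C1 ends up as the carbon of an amide carbonyl, and N5-C1 drops to a single bond. On the allyl side, C9-C8 rises to a double bond and C8-C2 drops to a single bond, so the alkene now lies between C9 and C8, with the aryl ring still on C9. The trichloromethyl group stays on C1 on both sides. N5, C1, O3, C9, C8 and C2 are the reacting atoms: they form a ring of six atoms at the transition state, in the shape called chair.

Two conventions come in here. What follows is electronic energy at B3LYP-D3(BJ)/def2-SVP in the gas phase wherever nothing else is named, with each barrier counted from the minimum at the reactant end of the path. Wherever a bond is graded, by bond order is meant the Wiberg bond order in the IAO basis.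

The atoms to look at on the climb are N5 and C2 on the forming bond, and O3 and C9 on the breaking bond. 23% into the stretch of the path in which the bonds change, the electronic energy at B3LYP-D3(BJ)/def2-SVP in the gas phase stands at 24.7 kcal/mol above the minimum at the reactant end of the path; N5-C2 is 2.48 Å long (bond order 0.10), O3-C9 is 1.79 Å long (0.58).

Where does the transition state lie? The transition state comes at 41% of the stretch of the path in which the bonds change. The two forming and breaking bonds have made 42% of their change in bond order at the transition state, on average: by that measure (under 40% early, over 60% late) it is central; where it lies on the way, in per cent of the stretch, is another measure.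

How high does it stand? The calculation finds a barrier in electronic energy above the minimum at the reactant end of the path at B3LYP-D3(BJ)/def2-SVP in the gas phase that comes to 27.4 kcal/mol. Beside it stands a barrier in electronic energy above the minimum at the reactant end of the path at ωB97M-V/def2-TZVP//B3LYP-D3(BJ)/def2-SVP in the gas phase that comes to 35.1 kcal/mol.

Do O3-C9 and N5-C2 change together or one after the other? Along the path O3-C9 changes before N5-C2. In numbers, O3-C9 is half changed at 34% of the stretch of the path in which the bonds change, and N5-C2 is half changed at 61% of that stretch. O3-C9 is further along than N5-C2 at the transition state. The path has a single stage.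

Past the saddle point, the atoms to look at are again N5 and C2, then O3 and C9. 97% into the stretch of the path in which the bonds change, the electronic energy at B3LYP-D3(BJ)/def2-SVP in the gas phase stands at 0.5 kcal/mol below the minimum at the reactant end of the path; N5-C2 is 1.57 Å long (bond order 0.90), O3-C9 is 2.45 Å long (0.03). The point at 97% of that stretch is not the path's end: its energy stands 22.5 kcal/mol above the minimum at the product end of the path. The step has a reaction energy in electronic energy between the minima at the two ends of the path at B3LYP-D3(BJ)/def2-SVP in the gas phase that comes to -23.0 kcal/mol.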